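Read as drawn, the reaction `O=[C:8]1[C@@H:1]2[C@@H](c3cccs3)C[C@@H:3]([CH:5]=[CH:6]2)[O:7]1>>O=[C:8]=[O:7].c1csc([C@H]2C[CH:3]=[CH:5][CH:6]=[CH:1]2)c1` has a thienyl group on the ring carbon next to C1 and a methylene group next to C3, with the lactone carbonyl carbon C8 attached to C1 and the lactone oxygen O7 attached to C3.

The step drawn here, read from left to right, is a retro-Diels-Alder loss of carbon dioxide from the bicyclic adduct of a 2-pyrone and an alkene.

The left side holds one molecule, a bicyclic lactone with C1 and C3 as its bridgehead carbons. Three two-atom bridges join them: C8 with O7, the alkene carbons C5 and C6, and the thienyl-bearing carbon with the methylene carbon. Each ring of the bicycle has six members. The right side holds two molecules: carbon dioxide, which contains C8, O7 and the carbonyl oxygen, and a thienyl-substituted cyclohexadiene. Two bonds break, C1-C8 and C3-O7, and no bond forms between atoms that were apart on the left side. C1-C6 rises to a double bond, and C5-C3 rises to a double bond. C6-C5 drops to a single bond, so the diene carries its double bonds on either side of it. O7-C8 rises to a double bond in carbon dioxide. C1 and C3 each carry one hydrogen; both are stereocentres in the lactone and alkene carbons in the diene.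

Each reaction energy is the difference between the separate, relaxed molecules of the two sides: what the product side has, less what the reactant side has; everything here is at B3LYP-D3(BJ)/def2-SVP in the gas phase, the geometries and harmonic frequencies too; the class is one in which one molecule becomes two. In electronic energy the reaction energy is -2.5 kcal/mol, with zero-point energy -6.3 kcal/mol: this step's correction comes to -3.8 kcal/mol. Every vibration keeps some energy even at absolute zero, its zero-point energy; one molecule ends as two, so some vibrations have turned into free motion, and the product side holds less zero-point energy. Whatever the class, over 8,144 computed steps in which one molecule becomes two, the largest with 24 non-hydrogen atoms, the corrections centre on a median of -3.8 kcal/mol, with four in five between -5.0 kcal/mol and -2.4 kcal/mol; so a step of no known class is estimated by its electronic reaction energy less 3.8 kcal/mol, with 1.4 kcal/mol as the margin. Narrowed to this class (384 counted steps) the median correction is -3.6 kcal/mol and four in five fall between -3.8 kcal/mol and -3.1 kcal/mol; this step lies at the lower end of that range. The reaction energy with zero-point energy of a further step of this class is estimated by its electronic reaction energy less 3.6 kcal/mol, the margin being 0.5 kcal/mol, as far as that range reaches from the median; what the margin covers is the correction's spread, not the error of a reaction energy. On this step the rule by the count of molecules gives -6.3 kcal/mol, which is the computed value to the tenth. The class's rule yields -2.5 kcal/mol less 3.6 kcal/mol, that is -6.1 kcal/mol, and leaves 0.2 kcal/mol to the computed -6.3 kcal/mol: inside the class's margin of 0.5 kcal/mol; of the two the rule by the count of molecules lands nearer.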